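`O=C1CC[N+:2](=[CH2:1])[N-:4]1.c1coc([C:3]#[CH:6])c1`

The bonds to look for are C1-C6 and N4-C3, in this reaction: `O=C1CC[N+:2](=[CH2:1])[N-:4]1.c1coc([C:3]#[CH:6])c1>>O=C1CC[N:2]2[CH2:1][CH:6]=[C:3](c3ccco3)[N:4]12`. The step drawn here, read from left to right, is a 1,3-dipolar cycloaddition of an azomethine imine to an alkyne. C1-C6 and N4-C3 are the two new bonds on the product side, and the drawing shows no bond that breaks. C1-N2 drops to a single bond. C6-C3, a triple bond in the alkyne, is a double bond in the product. The azomethine imine is a five-membered ring of two neighbouring nitrogens, a carbonyl carbon and two methylene carbons. N2 carries the formal positive charge and is joined by a double bond to C1, a methylene outside the ring. N4 carries the formal negative charge and is bonded to N2 and to the carbonyl carbon. The alkyne partner is a furan with an ethynyl group on a ring carbon next to the oxygen. C3 is the alkyne carbon bonded to the furan ring, and C6 is the terminal alkyne carbon, with one hydrogen. The product is a neutral bicycle of two five-membered rings that share a nitrogen-nitrogen bond. Its new ring runs N2, C1, C6, C3, N4. By reaction energy is meant the difference between the separate, relaxed molecules of the two sides; the energies are electronic, in the gas phase; the two levels differ in how the energy is computed, not in the structures: the geometries are those of B3LYP-D3(BJ)/def2-SVP. This step's reaction energy is -62.9 kcal/mol at B3LYP-D3(BJ)/def2-SVP and -52.6 kcal/mol at B3LYP-D3(BJ)/def2-TZVP; that is a shift of +10.3 kcal/mol. Within the class, over 448 counted steps, the median shift is +9.2 kcal/mol and eight of ten fall between +8.2 kcal/mol and +10.2 kcal/mol; this step is among those counted and lies over that span. Given a further step of the class, add 9.2 kcal/mol to the value at B3LYP-D3(BJ)/def2-SVP, and the result estimates that step's reaction energy at B3LYP-D3(BJ)/def2-TZVP, give or take 1.0 kcal/mol (how far that span reaches from its median); the margin tells how well the one level can stand in for the other in this class, not how accurate either is. Worked on this step, -62.9 kcal/mol plus 9.2 kcal/mol makes -53.7 kcal/mol, where B3LYP-D3(BJ)/def2-TZVP gives -52.6 kcal/mol, a gap of 1.1 kcal/mol, outside the margin; the rule aside, 10.3 kcal/mol separates the value at B3LYP-D3(BJ)/def2-SVP from the value at B3LYP-D3(BJ)/def2-TZVP.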